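`O=C[C@@H:3]([O:9][CH:2]=[O:1])[CH2:5]C(F)(F)F>>[OH:1][CH:2]=[O:9].O=C/[CH:3]=[CH:5]/C(F)(F)F`

`CC[CH2:5][C@@H:3](C=O)[O:9][CH:2]=[O:1]>>CC/[CH:5]=[CH:3]/C=O.[O:9]=[CH:2][OH:1]`

One class holds both reactions shown: taken from left to right as drawn, either one is an ester pyrolysis (syn elimination of an acid from a carboxylic or carbonic ester).

Same in both, the trifluoromethyl member and the ethyl member: one molecule on the left-hand side, two on the right-hand side. Left, a formate ester: O9 links C3 to the formate carbon C2, and C2 carries O1 as its double-bonded oxygen. C3 also bears an aldehyde group, and its neighbour C5 carries H5. Right, formic acid, which holds O1, C2, O9 and H5, and an unsaturated aldehyde, which holds C3 and C5. Now the bonds, told once for both members. The right-hand side has one bond between new partners: O1-H5 forms. Two are gone: C5-H5 breaks and C3-O9 breaks. Three more to keep straight: C5-C3 rises to a double bond, O9-C2 rises to a double bond, and C2-O1 drops to a single bond. One group is changed: on C5 the trifluoromethyl member has a trifluoromethyl group, and the ethyl member has an ethyl group. Note for later: on both sides of each reaction this group sits directly on C5, an atom whose bonds change, and next to C3.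

Neither the kind of energy nor the medium changes: each number is an electronic reaction energy in the gas phase; either member's reaction energy is a difference between the separate, relaxed molecules of the two sides: right-hand side less left-hand side; a difference of 1.0 kcal/mol or less is too close to call; above that, the lower reaction energy is the more negative or less positive one; structures are not part of the comparison: reactants and products are those optimised at B3LYP-D3(BJ)/def2-SVP for both levels. At B3LYP/def2-SVP, 14.5 kcal/mol is computed as the reaction energy of the trifluoromethyl member, 9.1 kcal/mol as that of the ethyl member: the ethyl member is lower in reaction energy by 5.4 kcal/mol. Taken at B3LYP-D3(BJ)/def2-SVP, the reaction energy is 19.7 kcal/mol in the trifluoromethyl member's case and 13.9 kcal/mol in the ethyl member's, so that the ethyl member lies 5.8 kcal/mol lower. The ethyl member's reaction energy less the trifluoromethyl member's equals the energy of an exchange on paper, in which the ethyl member's reaction runs forwards and the trifluoromethyl member's backwards. On going from B3LYP/def2-SVP to B3LYP-D3(BJ)/def2-SVP the reaction energy of the trifluoromethyl member shifts by +5.2 kcal/mol, the one of the ethyl member by +4.8 kcal/mol; with its sign, the difference is -5.4 kcal/mol before and -5.8 kcal/mol after the change, 0.4 kcal/mol apart. From 220 reactions of this class 204 pairs were formed and counted: a reaction energy shifts by 4.7 kcal/mol in the median, a difference by 0.4 kcal/mol (sizes only); eight in ten differences change by 1.3 kcal/mol at most; a lower member can be named at B3LYP/def2-SVP in 129 pairs: at B3LYP-D3(BJ)/def2-SVP the same member is lower in 117, the other in none, and the call is too close in 12; this pair is one of the pairs counted for the class. Looking ahead to the next pair of this class, carry the difference at B3LYP/def2-SVP over unchanged; eight times out of ten the difference at B3LYP-D3(BJ)/def2-SVP lies within 1.3 kcal/mol of that; the ranking is kept in 117 of 129 ranked pairs; single reaction energies are shifted at least twice as much, 4.7 kcal/mol against 0.4 kcal/mol in the median; the 1.3 kcal/mol reflects how the differences scatter, not how accurate either level is. For this pair the rule is off by 0.4 kcal/mol, a miss within the 1.3 kcal/mol that covers eight pairs in ten; at B3LYP/def2-SVP as at B3LYP-D3(BJ)/def2-SVP, the lower reaction energy belongs to the ethyl member.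

How often such an estimate holds was counted on some computed cases of the class; for further cases it may hold less often.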